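How high is the barrier of the step `CC(C)c1cc[c:4](-[c:1]2[n:3][o:9][c:2](=O)[o:8]2)s1>>CC(C)c1cc[c:4]([N:3]=[C:1]=[O:8])s1.O=[C:2]=[O:9]`, and how far does that number differ from level to level?

C4-N3 forms, while C4-C1, N3-O9 and C2-O8 break. In the reactant `CC(C)c1cc[c:4](-[c:1]2[n:3][o:9][c:2](=O)[o:8]2)s1`, the five-membered ring holds C1, N3, O9, C2 and O8, and C4 belongs to the sulfur ring that carries the isopropyl group. C4 is bonded to C1 in the reactant and to N3 in the product `CC(C)c1cc[c:4]([N:3]=[C:1]=[O:8])s1`. C1-O8 rises to a double bond, and C1 ends between N3 and O8 in the new chain. O9-C2 also rises to a double bond, and C2 leaves with O9 and its carbonyl oxygen as `O=C=O`. As drawn, from left to right, this step is a loss of carbon dioxide from a dioxazolone to an isocyanate (the Lossen type).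

The saddle point and the minima on both sides were optimised at B3LYP-D3(BJ)/def2-SVP. The two other levels, B3LYP-D3(BJ)/def2-TZVP and M06-2X/6-31G(d), are single points on those same structures. What does going to each of them do to the barrier, and by how much? What is the barrier itself at each level?

Here the level is B3LYP-D3(BJ)/def2-SVP in the gas phase, energies are told in electronic energy and a barrier is measured from the reactant at its lowest located minimum, save where something else is named. Take the change of basis set at the same functional to begin with. With B3LYP-D3(BJ)/def2-SVP as the reference, B3LYP-D3(BJ)/def2-TZVP//B3LYP-D3(BJ)/def2-SVP gives a barrier, counted from the reactant at its lowest located minimum, that is 3.9 kcal/mol lower, in electronic energy in the gas phase. The remaining level has another functional and another basis set. With B3LYP-D3(BJ)/def2-SVP as the reference, M06-2X/6-31G(d)//B3LYP-D3(BJ)/def2-SVP gives a barrier, counted from the reactant at its lowest located minimum, that is 10.9 kcal/mol higher, in electronic energy in the gas phase.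

With the shifts told, the barriers themselves come next, for the step that breaks C4-C1 and forms C4-N3. Keeping the structures of the saddle point and of the minima on both sides as B3LYP-D3(BJ)/def2-SVP gave them, the barrier in electronic energy above the reactant at its lowest located minimum in the gas phase is 40.4 kcal/mol at B3LYP-D3(BJ)/def2-SVP, 36.5 kcal/mol at B3LYP-D3(BJ)/def2-TZVP and 51.3 kcal/mol at M06-2X/6-31G(d).

How much energy separates `CC(C)c1ccc(-c2noc(=O)o2)s1` from its two products? The calculation finds a reaction energy of -38.6 kcal/mol at B3LYP-D3(BJ)/def2-SVP in the gas phase, in electronic energy, between the separate, relaxed molecules of the two sides. Next stands a reaction energy of -41.7 kcal/mol at B3LYP-D3(BJ)/def2-TZVP//B3LYP-D3(BJ)/def2-SVP in the gas phase, in electronic energy, between the separate, relaxed molecules of the two sides. The third value is a reaction energy of -29.8 kcal/mol at M06-2X/6-31G(d)//B3LYP-D3(BJ)/def2-SVP in the gas phase, in electronic energy, between the separate, relaxed molecules of the two sides. Outside that comparison, ωB97M-V/def2-TZVP, which benchmarks usually find more accurate, gives this step a barrier of 44.0 kcal/mol and a reaction energy of -35.0 kcal/mol on the same geometries.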